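Student: What differs between the two sides of this step, `[CH2:7]=[O+:6][O-:2].COC(=O)[C:1](OC(C)=O)=[CH2:4]>>COC(=O)[C@@:1]1(OC(C)=O)[CH2:7][O:6][O:2][CH2:4]1`?

Tutor: Start with the alkene `[CH2:4]=[C:1](OC(C)=O)C(=O)OC`, whose double bond joins C1 to C4. Its C1 bears a methoxycarbonyl group and an acetoxy group and has no hydrogen, and its C4 is a bare methylene end with two hydrogens. The step drawn here, read from left to right, is a 1,3-dipolar cycloaddition of a carbonyl oxide to an alkene. The other molecule, `[CH2:7]=[O+:6][O-:2]`, is the carbonyl oxide: C7 is a methylene carbon with two hydrogens and no other group, doubly bonded to O6. O6 carries a formal positive charge, and the terminal O2 carries a formal negative charge.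

On the product side stands one molecule, `COC(=O)[C:1]1(OC(C)=O)[CH2:7][O:6][O:2][CH2:4]1`, with no formal charges. Two bonds form. C7-C1 joins the methylene carbon of the carbonyl oxide to the substituted carbon of the alkene, and O2-C4 joins the terminal oxygen to the methylene end of the alkene. C7-O6 drops to a single bond, and C1-C4 drops to a single bond. The two new bonds close a five-membered ring of C1, C7, O6, O2 and C4, in which the two oxygens stand next to each other.

The geometries, the harmonic frequencies and the energies all come from one level, B3LYP-D3(BJ)/def2-SVP in the gas phase; the class is one in which two molecules become one; the two reaction energies told here are taken between the separate, relaxed molecules of the two sides, as the product side's energy less the reactant side's. The electronic reaction energy of this step, -66.3 kcal/mol, becomes -61.3 kcal/mol with zero-point energy: the correction amounts to +5.0 kcal/mol. The correction is a change in zero-point energy, the energy that every vibration keeps even at absolute zero: where two molecules join, part of their translation and rotation turns into new vibrations, which add to the product side's zero-point energy. Across all classes, over 22,029 computed steps in which two molecules become one (none larger than 28 non-hydrogen atoms), +4.5 kcal/mol is the median correction, and from +3.4 kcal/mol to +5.6 kcal/mol lie four in five; a step of an unknown class can go by this: add 4.5 kcal/mol to its electronic reaction energy, give or take 1.1 kcal/mol. That count is mostly of cycloadditions, though, and a whole class of any kind can lie outside its margin. Counting this class alone, 241 steps give a median correction of +5.1 kcal/mol, four in five between +4.5 kcal/mol and +5.5 kcal/mol; this step's own correction lies inside that range. The finer rule puts the reaction energy with zero-point energy of a further step of the class at its electronic reaction energy plus 5.1 kcal/mol, margin 0.6 kcal/mol (how far that range reaches from its median); neither margin says how accurate a reaction energy is at this level: each measures the spread of the correction. The coarser rule, worked on this step, gives -61.8 kcal/mol where the calculation has -61.3 kcal/mol: 0.5 kcal/mol apart, inside the coarser rule's margin of 1.1 kcal/mol. With the class's median instead, -66.3 kcal/mol plus 5.1 kcal/mol makes -61.2 kcal/mol, 0.1 kcal/mol away from the computed -61.3 kcal/mol, inside the class's margin of 0.6 kcal/mol; here the class's rule comes nearer.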